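Question: in `N#Cc1cccc([C:1]2=[CH:2][CH:5]=[CH:6]C[CH2:4]2)c1>>N#Cc1cccc([C:1]2=[CH:4]C[CH2:6][CH:5]=[CH:2]2)c1`, which bonds have to be made and broken, and what barrier does the step have?

H4-C6 has to be made and H4-C4 has to be broken. As drawn, from left to right, this step is a [1,5]-sigmatropic hydrogen shift.

The reactant is built from two rings joined by one single bond. One is a benzene ring with a cyano group, which stands meta to the link. The other is a six-membered carbon ring holding a conjugated diene, and the link reaches that ring at one end carbon of the diene. That end carbon is C1, and the diene runs from C1 through C2 and C5 to C6, with double bonds between C1 and C2 and between C5 and C6, and the single bond C2-C5 between them. C1 bears the benzene ring and no hydrogen, while C2, C5 and C6 each carry one hydrogen. C4 is a methylene carbon bonded to C1, and it carries H4 and a second hydrogen. The remaining ring atom, an unlabelled methylene carbon, joins C4 to C6 and takes part in none of the bond changes.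

H4 leaves C4 and arrives at C6, the two ends of the five-carbon chain C4, C1, C2, C5, C6. Along that chain, C4-C1 rises to a double bond, C2-C5 rises to a double bond, C1-C2 drops to a single bond and C5-C6 drops to a single bond. In the product the new diene runs over C4, C1, C2 and C5, with the benzene ring on the inner carbon C1; C4 bears one hydrogen, and C6 is a methylene carbon carrying the former H4.

Both barriers are electronic energies in the gas phase, counted from the reactant at its lowest located minimum, on geometries from B3LYP-D3(BJ)/def2-SVP. This step's barrier reads 45.3 kcal/mol at B3LYP/def2-SVP and 44.6 kcal/mol at B3LYP-D3(BJ)/def2-SVP, a move by -0.7 kcal/mol. Eight of ten of the 502 steps of its class computed alike show a move between -2.9 kcal/mol and +0.6 kcal/mol, with a median of -1.2 kcal/mol: this step lies inside that span. For a next step of this class computed alike: add the class's median to the barrier at B3LYP/def2-SVP and allow for 1.8 kcal/mol: so near the sum came to the barrier at B3LYP-D3(BJ)/def2-SVP in eight of ten or more of these steps. Held against this step: the sum, 44.1 kcal/mol, lies 0.5 kcal/mol from the barrier at B3LYP-D3(BJ)/def2-SVP, 44.6 kcal/mol: inside the allowance.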